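Start with the ring of atoms in which the bonds change, and read it off the reaction: `CC(C)/[CH:1]=[S+:3]/[O-:8].C[C:5](C)=[CH:4]C(F)F>>CC(C)[C@@H:1]1[S:3][O:8][C@H:4](C(F)F)[C:5]1(C)C`. Which atoms make up that ring? At the saddle point the reacting atoms form a ring of five: C1, S3 and O8 from one partner, C4 and C5 from the other, and the transition state is endo.

Take the first partner, `CC(C)/[CH:1]=[S+:3]/[O-:8]`. You see C1 carrying an isopropyl group and one hydrogen, joined by a double bond to S3. S3 bears a formal positive charge and a single bond to O8, and O8 bears a formal negative charge. That gives you a chain of three atoms with C1 and O8 at its ends.

Now the second partner, `C[C:5](C)=[CH:4]C(F)F`. Here C5 carries two methyl groups, C4 carries one hydrogen and a difluoromethyl group, and a double bond joins C5 to C4.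

What has to happen between them? Each end of the chain must find a carbon of that double bond, and the labels tell you which one. C1-C5 forms, and O8-C4 forms: two new bonds, one at each end of the chain. C1-S3 drops to a single bond, and C5-C4 drops to a single bond.

Where does that leave you? Look at the product, `CC(C)[C@@H:1]1[S:3][O:8][C@H:4](C(F)F)[C:5]1(C)C`. Walk round its ring from C1 to S3, on to O8, on to C4, on to C5 and back to C1, and you count five atoms. C1 still holds the isopropyl group, C4 the difluoromethyl group and C5 both methyl groups. S3 now has two single bonds, one to C1 and one to O8, and the drawn product bears no formal charge. C1 and C4 are the stereocentres as drawn.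

How high is the barrier to all this? Energies are electronic, at B3LYP-D3(BJ)/def2-SVP; the barrier is counted from the complex of the two partners; each number in a solvent rests on single points at the gas-phase geometries and is set against the gas phase; 0.5 kcal/mol or less counts as about the same. For this step the calculation gives a barrier of 17.5 kcal/mol in the gas phase. For acetonitrile, the conductor-like model raises the barrier by 1.5 kcal/mol; SMD raises it by 1.1 kcal/mol. For toluene, the conductor-like model raises the barrier by 0.8 kcal/mol; SMD raises it by 0.7 kcal/mol. In the conductor-like model the barrier comes out 0.7 kcal/mol higher in acetonitrile than in toluene. Charges are IAO charges. The labelled atoms are C1, S3 and O8 of the chain and C4 and C5 of the double bond; at them C1-C5 and O8-C4 form, and C1-S3 and C5-C4 drop to single bonds. Signs aside, the labelled atoms bear 0.63 e less charge at the transition state than at the reactant end of the path. Of every 100 steps computed alike whose labelled atoms bear over 0.10 e less charge, signs aside, at the transition state, acetonitrile in the conductor-like model lowers the barrier in 31, leaves it about the same in 35 and raises it in 34: this step is one of the 34 with the higher barrier; in SMD acetonitrile raises this step's barrier. Oxidised sulfur needs a larger basis than def2-SVP. On the same geometries the more reliable ωB97M-V/def2-TZVP gives this step a gas-phase barrier of 26.8 kcal/mol.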